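Look at the drawing with me and begin with the groups that sit on the reacting atoms: `COC(OC)[C:5](=[C:8]=[O:6])[C:2](C)=[O:3].C[CH:10]=[O:9]>>COC(OC)[C:5]1=[C:2](C)[O:3][C@H:10](C)[O:9][C:8]1=[O:6]`. As drawn, from left to right, this step is a [4+2] cycloaddition of an alpha-oxoketene with a carbonyl compound to a 1,3-dioxin-4-one.

What do you find at C5? It carries a dimethoxymethyl group, a carbon with two methoxy groups and one hydrogen, and it has two further carbon neighbours. One neighbour, reached by a double bond, is C8, the ketene carbon, and C8 has a double bond to O6. The other neighbour, reached by a single bond, is C2, which bears a methyl group and has a double bond to O3. Read along that chain and you have four atoms in a row: O3, C2, C5, C8.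

And the second molecule? It is acetaldehyde: C10 bears a methyl group and a hydrogen, and it has a double bond to O9.

Which bonds have to change? At one end of the chain, O3 meets the aldehyde carbon, and O3-C10 forms. At the other end, the ketene carbon meets the aldehyde oxygen, and C8-O9 forms. Inside the chain, C2-C5 rises to a double bond, while O3-C2 drops to a single bond and C5-C8 drops to a single bond. In the aldehyde part, C10-O9 drops to a single bond.

What do you get? A six-membered ring of C5, C2, O3, C10, O9 and C8. C10 now bears two ring oxygens, a methyl group and a hydrogen, and it is drawn as a stereocentre, while C8 bears O9 and the carbonyl oxygen O6.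

Geometries from B3LYP-D3(BJ)/def2-SVP; on them electronic energies in the gas phase, barriers from the complex of the two partners. From the separated molecules this step's barrier at B3LYP-D3(BJ)/def2-SVP reads 0.2 kcal/mol; they first bind to a complex 8.8 kcal/mol below them, and from that complex the barriers here are counted. The depth of the complex is no sharp number here: in a double-zeta basis close partners borrow each other's basis functions, and that lowers both the complex and the transition state by a few kcal/mol against the separated molecules. Between B3LYP-D3(BJ)/def2-SVP and ωB97M-V/def2-TZVP this step's barrier moves by +2.2 kcal/mol: from 9.0 kcal/mol to 11.2 kcal/mol. The class's own record, 248 steps computed alike: a median move of +3.2 kcal/mol, eight of ten from +2.1 kcal/mol to +3.8 kcal/mol: this step lies inside that span. In eight of ten or more of these steps the class's median, added to the barrier at B3LYP-D3(BJ)/def2-SVP, gave the barrier at ωB97M-V/def2-TZVP to within 1.1 kcal/mol: on a next step of the class computed alike allow for that much. For this step the sum is 12.2 kcal/mol and the barrier at ωB97M-V/def2-TZVP 11.2 kcal/mol: 1.0 kcal/mol apart, within the allowance; taken as it is, the barrier at B3LYP-D3(BJ)/def2-SVP misses that at ωB97M-V/def2-TZVP by 2.2 kcal/mol; this step is itself among the 248 steps counted.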